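What has to happen for `C[C:7]#[N+:5][S-:4].CCO[CH:1]=[C:6](C)C>>CCO[C@@H:1]1[S:4][N:5]=[C:7](C)[C:6]1(C)C` to go, and how high is the barrier?

Start with the bonds. C7-C6 has to form and S4-C1 has to form, and these are the two new bonds of the reaction. C7-N5 drops to a double bond, and C6-C1 drops to a single bond. No bond breaks outright: every atom of `CC#[N+][S-]` and `CCOC=C(C)C` ends up in `CCO[C@@H]1SN=C(C)C1(C)C`.

Now take each partner as drawn. In `C[C:7]#[N+:5][S-:4]` a chain of four heavy atoms runs from the methyl carbon through C7 and N5 to S4. C7 carries the methyl group and is triply bonded to N5. N5 bears a formal positive charge, and S4 bears a formal negative charge and is bonded to N5 alone. C7 and S4 are the two ends of the three-atom stretch, and each end takes one new bond.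

In `CCO[CH:1]=[C:6](C)C` the double bond runs between C1 and C6. C1 carries one hydrogen and the ethoxy group, attached through its oxygen; C6 carries two methyl groups and no hydrogen. The two alkene carbons bear different groups, and the reaction as drawn joins them in one particular way: S4 meets the ethoxy-bearing C1, and C7 meets C6.

In `CCO[C@@H:1]1[S:4][N:5]=[C:7](C)[C:6]1(C)C` the atoms C1, S4, N5, C7 and C6 make a ring of five atoms. The sulfur-nitrogen bond is drawn single on both sides of the arrow. C7 keeps its methyl group and now stands between N5 and C6. C6 is a quaternary carbon, bonded to two methyl groups, C7 and C1. C1 is a stereocentre, bonded to the ethoxy oxygen, S4, C6 and hydrogen. The formal charges on N5 and S4 are gone as drawn.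

Both new bonds belong to the same step, and one saddle point stands between the two partners and `CCO[C@@H]1SN=C(C)C1(C)C`.

Energies are electronic, at B3LYP-D3(BJ)/def2-SVP; the barrier is counted from the complex of the two partners; each number in a solvent rests on single points at the gas-phase geometries and is set against the gas phase; 0.5 kcal/mol or less counts as about the same. The calculation finds a barrier of 15.4 kcal/mol in the gas phase for this step. The conductor-like model leaves the barrier unchanged to the tenth of a kcal/mol in acetonitrile and leaves it unchanged to the tenth of a kcal/mol in toluene: both count as about the same as in the gas phase. SMD raises the barrier by 0.5 kcal/mol in acetonitrile and raises it by 0.9 kcal/mol in toluene: the first counts as about the same as in the gas phase. The two continuum models part most for toluene: SMD gives a barrier 0.9 kcal/mol higher than the conductor-like model. By charge is meant the IAO charge. The labelled atoms are C1, C6, C7, N5 and S4 as drawn: C7-C6 and S4-C1 form at them, C7-N5 drops to a double bond and C6-C1 drops to a single bond. At the transition state the labelled atoms bear 0.11 e more charge, signs aside, than at the reactant end of the path. Of every 100 steps computed alike whose labelled atoms bear over 0.10 e more charge, signs aside, at the transition state, acetonitrile in the conductor-like model lowers the barrier in 62, leaves it about the same in 21 and raises it in 17: this step is one of the 21 with about the same barrier; in SMD acetonitrile leaves this step's barrier about the same.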